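Groups on and next to the reacting atoms first, read straight off the drawing: `C/[N+:9]([CH2-:8])=[CH:3]/[C:7](C)=[O:5].Cl[C:2]#[CH:6]>>C[N:9]1[CH2:8][CH:6]=[C:2](Cl)[C@@H:3]1[C:7](C)=[O:5]`. As drawn, from left to right, this step is a 1,3-dipolar cycloaddition of an azomethine ylide to an alkyne. The ylide is the left-hand molecule, with the three atoms C8, N9 and C3 in a row. C8 is a methylene end with the formal minus charge. N9, in the middle, holds the formal plus charge and a methyl group. C3 has one hydrogen, is tied to N9 by a double bond, and carries an acetyl group through C7. In the alkyne, C2 bears the chlorine, C6 bears a hydrogen, and the triple bond runs between them. The right-hand side is one molecule, a five-membered ring with one nitrogen in it. Two bonds form: C3-C2 joins the acetyl-bearing carbon to the chlorine-bearing one, and C8-C6 joins the methylene end to the carbon with the hydrogen. Nothing is drawn as breaking outright. C2-C6, triple on the left, is a double bond on the right. The carbon-nitrogen double bond of the ylide is a single bond in the product, and the formal charges on C8 and N9 are gone. C3 is a stereocentre in the product, drawn with one definite configuration. Each reaction energy is the difference between the separate, relaxed molecules of the two sides: what the product side has, less what the reactant side has; energies, geometries and harmonic frequencies alike come from B3LYP-D3(BJ)/def2-SVP, gas phase; in this class two molecules become one; each species counts as an ideal gas at 1 atm, 298.15 K. In electronic energy the reaction energy is -74.0 kcal/mol, in free energy -58.0 kcal/mol: this step's correction comes to +16.0 kcal/mol. Two molecules end as one, so free motion has turned into vibration: the entropy term alone comes to +13.3 kcal/mol; the rest of the correction, +2.7 kcal/mol, is zero-point energy and thermal enthalpy. Over 22,021 computed steps of every class in which two molecules become one (up to 28 non-hydrogen atoms), the middle one of the corrections is +18.1 kcal/mol; four in five stay between +16.1 kcal/mol and +19.7 kcal/mol; so a step of no known class is estimated by its electronic reaction energy plus 18.1 kcal/mol, with 2.0 kcal/mol as the margin. The margin is too narrow for some kinds of joining, though, whose correction is only about 15 kcal/mol. For the 482 steps counted in this class alone the correction has a median of +17.9 kcal/mol and spans +16.3 kcal/mol to +19.5 kcal/mol in four cases of five; this step's own correction lies under that range. For a further step of the class: add 17.9 kcal/mol to its electronic reaction energy to obtain the one in free energy; margin 1.6 kcal/mol, that range's farthest reach from its median; the margins told here describe the correction's spread, not the reaction energy's accuracy. For this step the count of molecules alone leads to -55.9 kcal/mol, the calculation to -58.0 kcal/mol: a gap of 2.1 kcal/mol, outside the count's margin of 2.0 kcal/mol. The class's rule yields -74.0 kcal/mol plus 17.9 kcal/mol, that is -56.1 kcal/mol, and leaves 1.9 kcal/mol to the computed -58.0 kcal/mol: outside the class's margin of 1.6 kcal/mol; on this step the class's rule is the closer of the two.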